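Four bonds change in this rearrangement, and the drawings name them. In the reactant `C[O:3][C@@H:1](C)[C@:7](C)(N)[CH2:2]N`, the methoxy oxygen O3 sits on C1, and the aminomethyl carbon C2 sits on the neighbouring quaternary carbon C7, which also carries a methyl and an amino group. In the product `C[O:3][C@:7](C)(N)[C@@H:1](C)[CH2:2]N`, the two groups have exchanged places. C1-O3 breaks and C7-O3 forms; C7-C2 breaks and C1-C2 forms. The bond between C1 and C7 is drawn single on both sides, and the reacting atoms C1, C2, C7 and O3 form a ring of four atoms at the transition state. Which other reactions change the same bonds, and what can their barriers tell us about this one before its own saddle point is examined?

The class is defined by the bonds that form and break (C1-C2 and C7-O3 form, and C7-C2 and C1-O3 break), by one reactant molecule and by the RGD1 data set, computed anew at B3LYP-D3(BJ)/def2-SVP; nothing else is shared by rule. The numbers of the class are counted over the 57 reactions of this class from the RGD1 data set that we have computed anew, each with a path of our own that joins its two ends.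

A number drawn from such a set is useful only as far as its reliability is stated. For what comes next, energies are given in electronic energy at ωB97M-V/def2-TZVP//B3LYP-D3(BJ)/def2-SVP in the gas phase, unless something else is named, and a barrier is counted from the minimum at the reactant end of the path. How close does the median of the remaining members come to a member that has been set aside? The test over the set yields a mean absolute error of 4.1 kcal/mol for the card's own estimate of the barrier in electronic energy (the median of the other members), each member left out in turn.

Where does the set itself lie? Its anchor is a median barrier of the class of 86.7 kcal/mol in electronic energy above the minimum at the reactant end of the path. The spread around it is marked on one side by a 10th-percentile barrier of the class of 81.9 kcal/mol and on the other by a 90th-percentile barrier of the class of 93.4 kcal/mol.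

What does this say for the case in hand? Here the class card's estimate of 86.7 kcal/mol for the barrier in electronic energy above the minimum at the reactant end of the path at ωB97M-V/def2-TZVP//B3LYP-D3(BJ)/def2-SVP in the gas phase, made without this reaction, came out 5.5 kcal/mol too high. That figure is a statistic of related reactions and was obtained apart from the molecule's own saddle point. For the rearrangement itself the calculation finds a barrier of 81.2 kcal/mol in electronic energy above the minimum at the reactant end of the path at ωB97M-V/def2-TZVP//B3LYP-D3(BJ)/def2-SVP in the gas phase. Between reactant and product it returns a reaction energy of -9.0 kcal/mol in electronic energy between the minima at the two ends of the path at ωB97M-V/def2-TZVP//B3LYP-D3(BJ)/def2-SVP in the gas phase.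

The same procedure can be applied to the geometry of the four-atom ring. Among the saddle points of the set one finds a median C1-O3 length of 2.18 Å at the transition states of the class, a 10th-percentile C7-C2 length of 2.06 Å and a 90th-percentile C1-C2 length of 2.33 Å. How do the estimates for the two forming bonds stand? For the carbon-carbon bond, the class card's estimate of 2.15 Å for C1-C2 at the transition state, made without this reaction, came out 0.07 Å too short; for the carbon-oxygen bond, the class card's estimate of 2.38 Å for C7-O3 at the transition state, made without this reaction, came out 0.05 Å too short. For the two breaking bonds, the class card's estimate of 2.23 Å for C7-C2 at the transition state, made without this reaction, came out 0.03 Å too short, and the class card's estimate of 2.17 Å for C1-O3 at the transition state, made without this reaction, came out 0.03 Å too short. The optimised saddle point of this reaction has 2.22 Å for C1-C2 and 2.43 Å for C7-O3 and 2.26 Å for C7-C2 and 2.20 Å for C1-O3 at the transition state.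

Lengths of unlike bonds are hard to set against one another, and a separate measure is needed to ask how far the exchange has come: by bond order is meant the Wiberg bond order in the IAO basis, at B3LYP-D3(BJ)/def2-SVP. On the position along the path, this is a central transition state. Which of the two new bonds has come further? By this measure, C1-C2 is further along than C7-O3 at the transition state. And how does the departure of the oxygen from its old carbon stand against its arrival at the new one? In the calculation, at the transition state, C7-O3 is less advanced than C1-O3.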